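The forecaster's first thought: it pictured a single loop in which a hydrogen is handed over while a ring opens. I retell that reasoning before I look at any number.

The structures, as drawn. One molecule is a three-membered carbon ring with an amino group and a hydroxyl group on neighbouring carbons. The other is a vinyl group with an amino group on it. Partner A is `NC1[CH2:2][CH:8]1[OH:9]`, which bears C2, H9, C8 and O9, and partner B is `[CH2:7]=[CH:6]N`, which bears C6 and C7. I read the changes off the drawing. O9-H9 breaks and C7-H9 forms. C2-C8 breaks, which opens the small ring, and C6-C2 forms. C8-O9 rises to a double bond, the aldehyde of `[CH3:7][CH:6](N)[CH2:2]C(N)[CH:8]=[O:9]`. C6-C7 drops to a single bond.

Now the forecast. The forecaster reasoned that the amino group on C6 pushes electron density onto C7, so C7 should be the carbon that takes the hydroxyl hydrogen. It reasoned that C6 would become the electrophilic end as it bonds to C2. The forecaster thought that no acid or base is there to pull the hydrogen across, so it expected a barrier that is real but can be crossed. The forecaster argued that opening the small ring and making the carbonyl group should release much energy, so the saddle point should not come late. It expected the hydrogen to sit roughly midway in its transfer to C7. It expected the contact between C6 and C2 to be still long at that point. The forecaster concluded that these two readings would balance to a central transition state.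

Now I go through the calculation, item by item. Geometry comes before energy. At the saddle point the reacting atoms form a ring of six atoms. I start with the hydrogen. The optimised structure has a C7-H9 distance of 1.18 Å at the transition state, against a C7-H9 distance of 1.10 Å at the product end of the path. On this distance, the blind forecast of 1.35 Å for C7-H9 at the transition state came out 0.17 Å too long. The bond it leaves shows an O9-H9 distance of 1.53 Å.

Next the carbon-carbon contact between the two molecules. I find a C6-C2 distance of 2.50 Å. The forecast of 2.25 Å for C6-C2 came out 0.25 Å too short. The ring bond that opens has a C2-C8 distance of 1.78 Å, and it began with a C2-C8 distance of 1.51 Å at the reactant end of the path.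

How far has each bond come? A convention is needed here: bond orders are Wiberg bond orders in the IAO basis and charges are IAO charges, at B3LYP-D3(BJ)/def2-SVP. For the hydrogen, C7-H9 has covered 72% of the way to its product bond order at the transition state, and O9-H9 has covered 75% of the way to its product bond order. For the carbon skeleton, C6-C2 has covered 25% of the way to its product bond order, and C2-C8 has covered 38% of the way to its product bond order. Over the whole set, the four forming and breaking bonds have made 53% of their change in bond order on average. Where that places the saddle point along the path: the blind forecast that the transition state would be central holds: the transition state is central.

Now the energy. The convention: unless something else is named, an energy here is an electronic energy at ωB97M-V/def2-TZVP on geometries from B3LYP-D3(BJ)/def2-SVP in the gas phase, and a barrier is counted from the separated molecules. What does bending the two molecules cost? In the computed split, the electronic distortion energy of partner B at B3LYP-D3(BJ)/def2-SVP in the gas phase, 18.8 kcal/mol, is smaller than that of partner A, 80.8 kcal/mol. Against that cost stands an electronic interaction energy of -72.3 kcal/mol between the two distorted partners at the transition state at B3LYP-D3(BJ)/def2-SVP in the gas phase. Then the height itself. The geometry level alone yields a barrier of 27.2 kcal/mol in electronic energy above the separated molecules at B3LYP-D3(BJ)/def2-SVP in the gas phase. A second functional returns a barrier of 38.6 kcal/mol in electronic energy above the separated molecules at M06-2X/def2-TZVP//B3LYP-D3(BJ)/def2-SVP in the gas phase. The reference value is a barrier of 37.1 kcal/mol in electronic energy above the separated molecules at ωB97M-V/def2-TZVP//B3LYP-D3(BJ)/def2-SVP in the gas phase. As for the height, the blind forecast of 29.0 kcal/mol for the barrier in electronic energy above the separated molecules at ωB97M-V/def2-TZVP//B3LYP-D3(BJ)/def2-SVP in the gas phase came out 8.1 kcal/mol too low.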